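`CC(=O)OC[C:7]1=[CH:5][C@H:9](C)[N:1]=[N:3][CH2:8]1`

What exactly changes in this ring when it gives up its two nitrogen atoms, bond by bond?

Begin with what sits at the reacting atoms in the structures as drawn: a methyl group and a hydrogen on C9, one hydrogen on C5, two hydrogens on C8 and an acetoxymethyl group on C7, all in this reaction: `CC(=O)OC[C:7]1=[CH:5][C@H:9](C)[N:1]=[N:3][CH2:8]1>>CC(=O)OC[C:7](/[CH:5]=[CH:9]\C)=[CH2:8].[N:1]#[N:3]`. The step drawn here, read from left to right, is a retro-Diels-Alder loss of dinitrogen from a 3,6-dihydropyridazine to a diene.

Now take the reactant on its own. It is a six-membered ring of four carbons and two nitrogens, and the ring holds two double bonds. One joins C5 and C7, the other joins N1 and N3. Each nitrogen has one carbon neighbour: N1 is joined to C9, and N3 is joined to C8. C9 is the one stereocentre of the molecule, drawn with a defined configuration. C7 stands between C5 and C8 and carries the side chain, in which an oxygen ties a methylene to an acetyl group. No bond of that ester group changes in this reaction.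

Two bonds break: C9-N1 and C8-N3, both single bonds between carbon and nitrogen. The ring is opened at both of them. The other changes are changes of bond order. C5-C9, drawn single in the reactant, rises to a double bond. C7-C8, also drawn single, rises to a double bond. C5-C7 drops to a single bond. N1-N3 rises to a triple bond.

The organic product is an open chain, a diene whose double bonds C5-C9 and C7-C8 are joined through C5-C7. C8 is now a terminal methylene. C9 bears its methyl group and one hydrogen and is no longer a stereocentre, and C5-C9 is drawn Z, with the methyl group and C7 on the same side. The second product is dinitrogen, with N1 and N3 bound only to each other.

B3LYP-D3(BJ)/def2-SVP for energies, geometries and harmonic frequencies alike, an ideal gas at 298.15 K and 1 atm; in this class one molecule passes through the saddle point, and barriers count from the reactant at its lowest located minimum. The Gibbs free energy of activation is the electronic barrier plus the changes in zero-point energy and thermal enthalpy, plus the entropy term, which is minus the temperature times the change in entropy. A correction of -1.1 kcal/mol leads from 13.4 kcal/mol in electronic energy to 12.3 kcal/mol in free energy. Over 337 counted reactions of the class: a median of -1.9 kcal/mol, -2.3 kcal/mol to -1.3 kcal/mol for four in five; here it lies over that range. Taking 1.9 kcal/mol off the electronic barrier of each of these reactions gave the one in free energy to within 0.6 kcal/mol in at least four cases in five: the margin to keep. For this reaction the median correction gives 11.5 kcal/mol, the computed barrier 12.3 kcal/mol: a gap of 0.8 kcal/mol, outside the margin.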